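`CCC[CH2:6][S:5][S@:2](C(C)(C)C)=[O:3]>>CCC[CH:6]=[S:5].CC(C)(C)[S:2][OH:3]`

`CC(C)(C)[S@@:2](=[O:3])[S:5][CH2:6]c1c(F)c(F)c(F)c(F)c1F>>CC(C)(C)[S:2][OH:3].Fc1c(F)c(F)c([CH:6]=[S:5])c(F)c1F`

Read from left to right, both reactions drawn here are of one class: each is a syn elimination of a thiosulfinate over five centres, giving a thiocarbonyl compound and a sulfenic acid.

Same in both: the reacting core. S2 carries a tert-butyl group and is drawn with a double bond to O3 and a single bond to S5. S5 is bonded to the methylene carbon C6, which holds H6. The bond changes are the same in the propyl member and the pentafluorophenyl member: H6-O3 forms, H6-C6 breaks and S5-S2 breaks. In the same step, C6-S5 rises to a double bond and S2-O3 drops to a single bond. C6, S5, S2, O3 and H6 are the reacting atoms, and at the transition state they form a ring of five atoms.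

The one group that changes is the one on C6. In the propyl member it is a straight chain of three carbons. In the pentafluorophenyl member it is a benzene ring joined to C6 through one ring carbon, with fluorine on each of the other five ring carbons. Either way, the group sits directly on a reacting atom, the carbon that gives up H6.

Each member gives two products. The tert-butyl group, S2, O3 and H6 end up in one sulfenic acid, identical for both members. The thiocarbonyl product has C6 doubly bonded to S5 and still carries the propyl or pentafluorophenyl group.

Both members' barriers are counted from the reactant at its lowest located minimum; the geometries come from the gas phase for both media; two barriers that lie 1.0 kcal/mol or less apart count as too close to call; the barriers are given in electronic energy, all of them at B3LYP-D3(BJ)/def2-SVP.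

The barriers in the gas phase are 17.2 kcal/mol for the propyl member and 14.9 kcal/mol for the pentafluorophenyl member; the pentafluorophenyl member's is the lower by 2.3 kcal/mol.

The propyl member's barrier stands at 17.8 kcal/mol and the pentafluorophenyl member's at 15.4 kcal/mol in a conductor-like polarizable continuum model of toluene: the pentafluorophenyl member has the lower barrier, by 2.4 kcal/mol.

Between the gas phase and the conductor-like model of toluene the two barriers move by +0.6 kcal/mol (the propyl member) and +0.5 kcal/mol (the pentafluorophenyl member); with its sign, as the pentafluorophenyl member's barrier less the propyl member's, the gap reads -2.3 kcal/mol and then -2.4 kcal/mol: a move of 0.1 kcal/mol.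

For the 79 pairs counted in this class, which 61 reactions make up, a single barrier moves by a median of 0.5 kcal/mol, the gap of a pair by a median of 0.2 kcal/mol, signs left aside; eight of ten gaps stay within 0.4 kcal/mol; counted over the 40 pairs whose gap is called in the gas phase: the same order in the conductor-like model of toluene in 36, the other order in none, too close to call in 4; this pair is among those counted.

With a further pair of the class in view, the gap in the gas phase stands for the gap in the conductor-like model of toluene, give or take 0.4 kcal/mol in eight cases of ten; a barrier by itself moves by 0.5 kcal/mol in the median, at least twice as far as a gap (0.2 kcal/mol); what is counted is what the change of medium does to a pair's gap, not the error of the continuum model.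

This pair's own move of the gap, 0.1 kcal/mol, lies within the 0.4 kcal/mol that covers eight cases of ten; the pentafluorophenyl member has the lower barrier in the gas phase and in the conductor-like model of toluene alike: the order holds.

How often such an estimate holds was counted on some computed cases of the class; for further cases it may hold less often.

Oxidised sulfur needs a larger basis than def2-SVP. B3LYP-D3(BJ)/def2-SVP puts the gas-phase barriers too low: on the same geometries ωB97M-V/def2-TZVP gives 27.8 kcal/mol for the propyl member and 24.0 kcal/mol for the pentafluorophenyl member.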